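`C1CC[CH:6]=[N+:2]([O-:7])C1.CC[C:8]#[C:1]C>>CC[C:8]1=[C:1](C)[C@@H:6]2CCCC[N:2]2[O:7]1`

`C1CC[CH:6]=[N+:2]([O-:7])C1.CS[C:8]#[C:1]C>>CS[C:8]1=[C:1](C)[C@H:6]2CCCC[N:2]2[O:7]1`

Read from left to right, both reactions drawn here are of one class: each is a 1,3-dipolar cycloaddition of a nitrone to an alkyne.

The one change between the two drawings: the ethyl member carries an ethyl group on C8 of the alkyne, and the methylthio member carries a methylthio group there, bound to C8 through its sulfur. Everything else is common to both. The nitrone is a six-membered ring of N2 and five carbons, with C6 double-bonded to N2; N2 bears the formal plus charge and its oxygen, O7, the formal minus. The alkyne has the triple bond C1-C8, and C1 carries a methyl group in both members. Two new bonds form, C6-C1 and O7-C8, and none is drawn as breaking. C6-N2, double in the nitrone, is a single bond in the product. C1-C8, triple in the alkyne, is a double bond in the product. The varied group sits directly on a reacting atom: C8 takes the new bond to O7. Each product is a neutral bicycle, with a new ring of five atoms, O7, C8, C1, C6 and N2, fused to the original six-membered ring along C6-N2.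

Each structure is the one optimised at B3LYP-D3(BJ)/def2-SVP, whatever the level of its energy; both members' barriers are counted from the separated molecules; which barrier is the lower is said only for gaps over 1.0 kcal/mol; the kind of energy and the medium stay the same throughout: electronic energy, in the gas phase.

At B3LYP/def2-SVP the calculation gives 15.7 kcal/mol for the ethyl member and 14.8 kcal/mol for the methylthio member; the gap, 0.9 kcal/mol, is too close to call.

At B3LYP-D3(BJ)/def2-SVP one finds a barrier of 7.2 kcal/mol for the ethyl member and of 5.6 kcal/mol for the methylthio member: the two lie 1.6 kcal/mol apart, and the methylthio member has the lower barrier.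

The ethyl member's barrier moves by -8.5 kcal/mol from B3LYP/def2-SVP to B3LYP-D3(BJ)/def2-SVP, the methylthio member's by -9.2 kcal/mol: the gap (the methylthio member's barrier less the ethyl member's) goes from -0.9 kcal/mol to -1.6 kcal/mol and so moves by 0.7 kcal/mol.

Taking the counted pairs of the class together, 334 pairs of 339 reactions, by size, the median move is 7.4 kcal/mol for a barrier and 0.6 kcal/mol for a gap, and eight gaps of ten move by 1.1 kcal/mol or less; of the 221 pairs whose gap is called at B3LYP/def2-SVP, the order at B3LYP-D3(BJ)/def2-SVP is the same in 190, the reverse in 2 and too close to call in 29; this pair is one of those counted.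

Turning to a further pair of the class, the gap at B3LYP-D3(BJ)/def2-SVP is estimated as the gap at B3LYP/def2-SVP, plus or minus 1.1 kcal/mol in eight cases of ten; a single barrier is another matter: its median move, 7.4 kcal/mol, is at least twice the gap's, 0.6 kcal/mol; these numbers are on the change of level alone, not on how true either level is.

Here the gap moves by 0.7 kcal/mol, which is within the allowance of 1.1 kcal/mol; too close to call at B3LYP/def2-SVP, the pair's order is called at B3LYP-D3(BJ)/def2-SVP: the methylthio member has the lower barrier.

How often such an estimate holds was counted on some computed cases of the class; for further cases it may hold less often.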